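How high is the barrier for this step on palladium? Begin with the step as drawn: `[Pd+:2]<-1(<-[P:4](c2ccccc2)(CCC[P:3]1(c1ccccc1)c1ccccc1)c1ccccc1)[CH2:1][CH2:6]c1ccsc1C(/N=C(\SC)NC(=O)c1sccc1Cl)=O>>[PdH+:2]<-1<-2(<-[P:3](c3ccccc3)(c3ccccc3)CCC[P:4]2(c2ccccc2)c2ccccc2)<-[CH2:1]=[CH:6]1c1c(scc1)C(/N=C(/NC(=O)c1c(Cl)ccs1)SC)=O`

What happens here is the loss of a beta hydrogen from a cationic palladium alkyl to the metal. As drawn, Pd2-H6 forms, and C6-H6 breaks; C6 joins Pd2 as part of the bound alkene. A neural network potential named OrbMol v2 yielded both geometries and energies. The ligands of Pd2 at the start include bis(diphenylphosphino)propane. Pd2 sits in a six-membered ring with P3, P4 and a chain of three carbons, and each phosphorus carries two phenyl rings. Pd2 also holds C1, and C6 carries a thiophene ring with an acyl chain that ends in a second, chlorinated thiophene. It is not drawn, but at the start H6 and C6 are already held by Pd2, an agostic contact. The system is a singly charged cation, taken without a counterion.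

The forecaster worked blind, with the drawing, the kind of step and a note on the starting form, and no number, and it reasoned that a carbon-hydrogen bond already held side-on by an electron-poor cationic palladium had paid most of the cost of approach. What remained looked to it like a short slide of H6 from C6 to the metal, with C1-C6 gaining double-bond character, and it judged the barrier very small, set by the loss of the three-centre hold and by the reorganisation of the chelate. It weighed the product next: H6 ending opposite P4 made a hydride and a phosphine a demanding pair, the alkene had to rotate into place, and the thienyl group on C6 weakened the side-on hold at that end. Against this it counted conjugation of the new double bond with the thiophene, though the acyl group on that ring made the alkene a poorer donor to the cation. The remote chain, it thought, would barely take part, as the labels showed no contact with the metal. On balance it placed the product slightly above the agostic alkyl. With the hydrogen transfer running uphill, it took the saddle point to be late, with Pd2-H6 already almost at its final length and C6-H6 well broken.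

Now the calculation. OrbMol v2 approximates ωB97M-V/def2-TZVPD, and a small network taught at this level on similar steps corrected the electronic energies. Zero-point energy is not part of the electronic energies, and a hydrogen moves in this step. The scale is gas-phase electronic energy, from the first minimum. The answer to the opening question is a saddle point 4.1 kcal/mol above the start. The path was followed from one initial conformer. On the barrier the forecaster gave 5.0 kcal/mol, which is 0.9 kcal/mol too high. The end lies 2.4 kcal/mol above the start. For end minus start the forecast came to 3.0 kcal/mol, 0.6 kcal/mol too high. One barrier of the step, forward or back, is near the error of the method.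

Turn to the moving hydrogen. Before the step C6-H6 is 1.18 Å, at the transition state 1.68 Å. On C6-H6 in the transition state the forecaster named 1.55 Å, which is 0.13 Å too short. Pd2-H6 is 1.58 Å at the transition state and 1.56 Å after the step. On Pd2-H6 in the transition state the forecaster offered 1.62 Å, which is 0.04 Å too long. Pd2-C6 goes from 2.31 Å before the step to 2.26 Å at the saddle point. Pd2-C1 measures 2.15 Å in the transition state, against 2.03 Å before the step and 2.30 Å after the step. C1-C6 runs from 1.49 Å through 1.41 Å at the saddle to 1.37 Å. At the saddle point Pd2-P4 measures 2.33 Å; it is 2.24 Å before the step and 2.36 Å after the step. At the transition state Pd2-P3 comes to 2.28 Å; it is 2.35 Å before the step and 2.24 Å after the step. At the start C1 stands across Pd2 from P3, at the end the former H6 from P4, and no rearranged form was calculated.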